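Which bonds change in the step drawn below, and what barrier does the calculation give for it at each of two levels? In `CCC[C:1]1=[CH:3][CH2:4][CH2:9]1>>CCC[C:1]([CH:3]=[CH2:4])=[CH2:9]` a propyl chain sits on C1, the one substituent on any of the four reacting atoms. The step drawn here, read from left to right, is an electrocyclic ring opening of a cyclobutene. The reactant is a carbocycle of four ring atoms, running from C1 to C3 to C4 to C9 and back to C1. C1 and C3 are the two alkene carbons, joined by the ring's double bond; C1 bears the propyl chain and C3 bears one hydrogen. C4 and C9 are the two saturated ring carbons, each a methylene group bearing two hydrogens. C4 is bonded to C3, C9 is bonded to C1, and the single bond C4-C9 links the two. Four bonds change in this step, all of them among these four ring carbons. C4-C9 breaks, and the ring is lost with it. C3-C1 drops to a single bond. C4-C3 rises to a double bond, and C1-C9 rises to a double bond. No hydrogen changes its carbon: C3, C4 and C9 keep the hydrogens they have, and C1 still bears none. The bonds of the propyl chain lie outside this change. What is new in the product is an open-chain diene with C4 and C9 as its two methylene ends and the propyl chain on the inner carbon C1. On geometries from B3LYP-D3(BJ)/def2-SVP throughout: electronic energies in the gas phase, with barriers from the reactant at its lowest located minimum. At B3LYP-D3(BJ)/def2-SVP this step's barrier is 36.7 kcal/mol, at B3LYP-D3(BJ)/def2-TZVP 34.4 kcal/mol: a move by -2.3 kcal/mol. The class's own record, 208 steps computed alike: a median move of -2.1 kcal/mol, eight of ten from -2.4 kcal/mol to -1.6 kcal/mol: this step lies inside that span. In eight of ten or more of these steps the class's median, added to the barrier at B3LYP-D3(BJ)/def2-SVP, gave the barrier at B3LYP-D3(BJ)/def2-TZVP to within 0.5 kcal/mol: on a next step of the class computed alike allow for that much. Tried on this step: 34.6 kcal/mol expected, 34.4 kcal/mol found at B3LYP-D3(BJ)/def2-TZVP: off by 0.2 kcal/mol, inside the allowance.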